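`CC(C)(c1ccc(Cl)cc1)[C:2]#[CH:5].C[S:3][OH:8]`

Start with what sits at the reacting atoms. The alkyne carbon C2 carries a carbon that holds two methyl groups and a benzene ring with chlorine in the para position. The other alkyne carbon, C5, is the terminal one and carries a single hydrogen. In the second molecule, the sulfur S3 carries a methyl group and is joined to O8, and O8 carries the hydrogen H8. The whole step as drawn is `CC(C)(c1ccc(Cl)cc1)[C:2]#[CH:5].C[S:3][OH:8]>>CC(C)(c1ccc(Cl)cc1)[C:2](=[CH2:5])[S@:3](C)=[O:8]`.

The step drawn here, read from left to right, is a syn addition of a sulfenic acid to an alkyne over five centres, giving the vinyl sulfoxide.

The left side holds two molecules, the terminal alkyne and the sulfenic acid; the right side holds one, the vinyl sulfoxide. Two bonds are new on the product side. C5-H8 forms at the terminal carbon, and C2-S3 forms at the inner alkyne carbon, tying the sulfur to the carbon skeleton. One bond is gone: O8-H8 breaks, and H8 passes from O8 to C5. C5-C2, a triple bond in the alkyne, is drawn as a double bond in the product. In the product, C5 is a methylene end with two hydrogens, its original one and the former H8. C2 bears the sulfur and the carbon with the two methyl groups and the ring. The sulfur bears its methyl group, C2 and O8, and is drawn with a defined configuration. Its link to oxygen is drawn double, where the acid has a single one, and O8 has no hydrogen left.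

The comparison is of electronic energies in the gas phase; only the level of the energy changes: the geometries are those of B3LYP-D3(BJ)/def2-SVP; by reaction energy is meant the difference between the separate, relaxed molecules of the two sides. From B3LYP-D3(BJ)/def2-SVP to B3LYP-D3(BJ)/def2-TZVP this step's reaction energy goes from -27.5 kcal/mol to -32.3 kcal/mol; the shift is -4.8 kcal/mol. Over 289 counted steps of this class, the median shift is -5.9 kcal/mol, with eight of ten between -6.6 kcal/mol and -4.5 kcal/mol; among those counted, this step lies inside that span. For a further step in this class, its reaction energy at B3LYP-D3(BJ)/def2-SVP less 5.9 kcal/mol stands for the one at B3LYP-D3(BJ)/def2-TZVP, with a margin of 1.4 kcal/mol (how far the span above reaches from its median); what the margin covers is the shift's spread among the counted steps, not the error of either level. For this step the rule yields -27.5 kcal/mol less 5.9 kcal/mol, that is -33.4 kcal/mol; the calculation at B3LYP-D3(BJ)/def2-TZVP has -32.3 kcal/mol, a gap of 1.1 kcal/mol, inside the margin.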